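How high is the barrier of the step `c1ccc([C:4]#[N+:9][CH2-:7])cc1.CC(C)[C:6]#[CH:1]>>CC(C)[C:6]1=[CH:1][CH2:7][N:9]=[C:4]1c1ccccc1`, and how does the figure move with the kind of energy and the level of theory?

In the three-atom reactant, C4 carries a phenyl group and is triple-bonded to N9, which bears the positive charge. Next to N9 stands the methylene end C7 with the negative charge. In the alkyne, C6 carries an isopropyl group and C1 carries one hydrogen. The step drawn here, read from left to right, is a 1,3-dipolar cycloaddition of a nitrile ylide to an alkyne. Two bonds form, C4-C6 and C7-C1. The product holds a five-membered ring.

From these structures the forecaster reasoned that the carbanion-like methylene end would bend easily toward the alkyne. It reasoned that the dipole had a small energy gap to its partner. The phenyl group on C4 was expected to conjugate with the dipole and raise the barrier a little. The isopropyl group on C6 should add a small cost. For the overall energy, the forecaster reasoned that a high-energy dipole gave up pi bonds for two strong carbon-carbon sigma bonds. It expected further gain from conjugation between the ring carbon-nitrogen double bond and the phenyl group.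

For the numbers, here the level is ωB97M-V/def2-TZVP//B3LYP-D3(BJ)/def2-SVP in the gas phase, energies are told in electronic energy and a barrier is measured from the separated molecules, save where something else is named. The calculation gives an 8.5 kcal/mol barrier in electronic energy above the separated molecules at ωB97M-V/def2-TZVP//B3LYP-D3(BJ)/def2-SVP in the gas phase. On the height of this barrier, the blind forecast of 8.0 kcal/mol for the barrier in electronic energy above the separated molecules at ωB97M-V/def2-TZVP//B3LYP-D3(BJ)/def2-SVP in the gas phase proved 0.5 kcal/mol too low, which counts as a hit.

The answer now depends on the kind of energy. Zero-point energy is the vibrational energy that a molecule keeps even at absolute zero. With this term included, the saddle point stands at a 9.3 kcal/mol barrier in electronic energy with zero-point energy above the separated molecules at ωB97M-V/def2-TZVP//B3LYP-D3(BJ)/def2-SVP in the gas phase. Enthalpy comes next, with a 9.0 kcal/mol barrier in enthalpy above the separated molecules at ωB97M-V/def2-TZVP//B3LYP-D3(BJ)/def2-SVP in the gas phase. Turning to free energy, the calculation arrives at a 21.4 kcal/mol barrier in free energy (harmonic, 1 atm) above the separated molecules at ωB97M-V/def2-TZVP//B3LYP-D3(BJ)/def2-SVP in the gas phase. The barrier, counted from the separated molecules, rises by 12.9 kcal/mol when free energy (harmonic, 1 atm) takes the place of electronic energy at B3LYP-D3(BJ)/def2-SVP in the gas phase. With the treatment of low modes changed, the figure is a 22.4 kcal/mol barrier in free energy (low modes after Grimme, 1 atm) above the separated molecules at ωB97M-V/def2-TZVP//B3LYP-D3(BJ)/def2-SVP in the gas phase. The standard state enters with a 19.5 kcal/mol barrier in free energy (harmonic, 1 M) above the separated molecules at ωB97M-V/def2-TZVP//B3LYP-D3(BJ)/def2-SVP in the gas phase. With both choices applied, the step has a 20.5 kcal/mol barrier in free energy (low modes after Grimme, 1 M) above the separated molecules at ωB97M-V/def2-TZVP//B3LYP-D3(BJ)/def2-SVP in the gas phase. The barrier, counted from the separated molecules, rises by 12.0 kcal/mol when free energy (low modes after Grimme, 1 M) takes the place of electronic energy at B3LYP-D3(BJ)/def2-SVP in the gas phase.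

The level of theory is the remaining variable. One set of structures, the saddle point and the minima on both sides as optimised at B3LYP-D3(BJ)/def2-SVP, gives a barrier in electronic energy above the separated molecules in the gas phase of 5.8 kcal/mol at B3LYP-D3(BJ)/def2-SVP, 8.4 kcal/mol at M06-2X/6-311+G(d,p), 5.0 kcal/mol at PBE0-D3(BJ)/def2-SVP and 8.5 kcal/mol at ωB97M-V/def2-TZVP. Two of these levels can now be set against the level of the geometry. From B3LYP-D3(BJ)/def2-SVP to M06-2X/6-311+G(d,p)//B3LYP-D3(BJ)/def2-SVP the barrier, counted from the separated molecules, rises by 2.6 kcal/mol; both barriers are in electronic energy in the gas phase. From B3LYP-D3(BJ)/def2-SVP to PBE0-D3(BJ)/def2-SVP//B3LYP-D3(BJ)/def2-SVP the barrier, counted from the separated molecules, moves by 0.8 kcal/mol: the two values count as about the same; both barriers are in electronic energy in the gas phase.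

Beyond the saddle point lies the product. The path has a reaction energy of -88.3 kcal/mol in electronic energy between the minima at the two ends of the path at ωB97M-V/def2-TZVP//B3LYP-D3(BJ)/def2-SVP in the gas phase. It also has a reaction energy of -83.5 kcal/mol in electronic energy between the minima at the two ends of the path at B3LYP-D3(BJ)/def2-SVP in the gas phase. The step has a reaction energy of -94.0 kcal/mol in electronic energy between the separate, relaxed molecules of the two sides at ωB97M-V/def2-TZVP//B3LYP-D3(BJ)/def2-SVP in the gas phase. The blind forecast of -66.0 kcal/mol for the reaction energy in electronic energy between the separate, relaxed molecules of the two sides at ωB97M-V/def2-TZVP//B3LYP-D3(BJ)/def2-SVP in the gas phase proved 28.0 kcal/mol too high.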